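A: Take this step: `C1(=C\n2c3nc(N)[nH]c(=O)c3nc2)/C[C@@H]1[C@H:2](O)CO.C1(=O)c2c(cccc2)C([N:8]1[O:6])=O>>C(=C1/[C@H](C1)[C:2](O)CO)/n1cnc2c([nH]c(N)nc21)=O.c1cccc2C(=O)[N:8]([OH:6])C(=O)c12`. The forecaster thought at once of the oxyl oxygen O6 pulling H2 off the carbinol carbon C2. Read left to right, the step is a hydrogen atom transfer to the phthalimide N-oxyl radical. The forecaster saw the drawings, the bonds that change, the method and the questions, and no number.

B: What did it make of C2-H2?

A: It reasoned that the lone pairs of the attached hydroxyl oxygen should weaken that bond. It argued that the neighbouring cyclopropane ring should add stabilisation to the developing radical. The forecaster thought the radical on C2 would be fairly nucleophilic and would suit the electrophilic oxyl oxygen.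

B: And against that?

A: The forecaster judged the new oxygen-hydrogen bond to be only moderately strong. It expected a transfer that was roughly thermoneutral or slightly uphill.

B: How did it get to a height?

A: It assumed a moderate electronic barrier for an oxyl radical of this type. It reasoned that aligning the partners should cost a little extra. Loss of zero-point energy in the stretching carbon-hydrogen bond should lower the barrier, while entropy should add a slight cost. The forecaster concluded with one figure for the free energy barrier.

B: And the transition state?

A: A slightly uphill transfer should give a nearly symmetric transition state, shifted a little toward the product. It reasoned that H2-O6 should be shorter than C2-H2 there, since oxygen-hydrogen bonds should be intrinsically shorter than carbon-hydrogen bonds.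

B: Now the numbers. How high is the climb?

A: The measure is gas-phase free energy (low modes after Grimme, 1 atm and 298 K), from the complex of both partners. The origin of energies and geometries is a neural network potential, OrbMol v2. The potential approximates ωB97M-V/def2-TZVPD. The electronic energies were corrected by a small network taught on similar steps at the potential's target DFT level. The calculation arrives at an activation barrier of 17.7 kcal/mol. The blind guess of 15.0 kcal/mol for the barrier came out 2.7 kcal/mol too low. A single arrangement and conformer of the partners was followed, and a lower one is not ruled out.

B: And the balance of the step?

A: It comes out as an energy of reaction of 4.2 kcal/mol from the first minimum to the last, the products staying together as one complex.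

B: What about N8-O6 on the oxyl partner?

A: The optimised structures have N8-O6 measuring 1.25 Å at the reactant end of the path, N8-O6 measuring 1.33 Å at the saddle and N8-O6 measuring 1.36 Å at the product end.

B: Now C2-H2.

A: The computed geometries show C2-H2 measuring 1.10 Å at the start of the path, and C2-H2 measuring 1.32 Å at the saddle point. The guess of 1.31 Å for C2-H2 lay 0.01 Å too short.

B: And H2-O6?

A: Here the geometries give an H2-O6 separation of 0.99 Å in the path's last minimum, and H2-O6 measuring 1.25 Å at the saddle. The forecast of 1.23 Å for H2-O6 was 0.02 Å too short. The drawing leaves out a hydrogen bond from the former H2 to a hydroxyl oxygen (two bonds from C2), present at the end. Not drawn is a hydrogen bond at the end, from a hydroxyl hydrogen that stays on its atom to a carbonyl oxygen (two bonds from N8). The thermal terms stem from the potential without the correction.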